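In `O=[C:5]1[CH2:3][C@H:2](c2ccc(Br)cc2)[O:9]1>>O=[C:5]=[O:9].Brc1ccc([CH:2]=[CH2:3])cc1`, the bonds that have to be broken are C3-C5 and C2-O9, while C3-C2 and O9-C5 each rise to a double bond. As drawn, from left to right, this step is a loss of carbon dioxide from a beta-lactone ([2+2] cycloreversion to an alkene). The reactant is a four-membered lactone ring built from C2, C3, C5 and O9. C5 is the carbonyl carbon: it carries the exocyclic oxygen by a double bond and is joined to C3 and to the ring oxygen O9 by single bonds. C3 is the methylene group of the ring, with two hydrogens, and links C5 to C2. C2 is the one stereocentre of the ring: it bears one hydrogen and a phenyl ring with a bromine atom para to the point of attachment, and it is joined to C3 and O9. O9 is the ester oxygen, bonded to C2 and C5. The phenyl ring and its bromine lie outside the four ring atoms, and none of their bonds changes in this step. The two bonds that break share no atom, so the ring comes apart into two units of two atoms each: C3 with C2, and C5 with O9. One product is carbon dioxide, in which C5 bears two double bonds, one to O9 and one to the former carbonyl oxygen. The other is para-bromostyrene, whose new double bond joins a terminal methylene carbon, C3, to C2, which now bears the aryl ring and one hydrogen and is no longer a stereocentre. The geometries come from B3LYP-D3(BJ)/def2-SVP; the barriers, electronic energies in the gas phase, count from the reactant at its lowest located minimum. The barrier of this step: 32.0 kcal/mol at B3LYP-D3(BJ)/def2-SVP; 28.2 kcal/mol at B3LYP-D3(BJ)/def2-TZVP; the move, -3.8 kcal/mol. The 166 steps of its class computed alike show -3.1 kcal/mol in the median for that change, eight of ten between -3.9 kcal/mol and -2.3 kcal/mol: this step lies inside that span. A next step of this class computed alike: its barrier at B3LYP-D3(BJ)/def2-SVP plus the class's median, give or take 0.8 kcal/mol, is what to expect at B3LYP-D3(BJ)/def2-TZVP: it held in eight of ten or more of these steps. For this step the sum is 28.9 kcal/mol and the barrier at B3LYP-D3(BJ)/def2-TZVP 28.2 kcal/mol: 0.7 kcal/mol apart, within the allowance. B3LYP-D3(BJ)/def2-TZVP puts this step's barrier too low: on the same geometries ωB97M-V/def2-TZVP gives 39.2 kcal/mol.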